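The 3-furyl member: `O=[C:2]([CH:9]=[N+:1]=[N-:4])[CH2:7]c1ccoc1>>[N:4]#[N:1].O=[C:2]=[CH:9][CH2:7]c1ccoc1`. The 1,3-dioxolan-2-yl member: `O=[C:2]([CH:9]=[N+:1]=[N-:4])[CH2:7]C1OCCO1>>[N:4]#[N:1].O=[C:2]=[CH:9][CH2:7]C1OCCO1`. The two reactions drawn here belong to one class: read from left to right, each is a Wolff rearrangement.

One group is all that separates the 3-furyl member from the 1,3-dioxolan-2-yl member, and it stands on C7. The 3-furyl group is a five-membered ring of four carbons and one oxygen. The 1,3-dioxolan-2-yl group is a saturated five-membered ring of three carbons and two oxygens, attached through the carbon between the two oxygens. The rest of the drawing is common to both. Each molecule is a diazo ketone: C2 is the carbonyl carbon, C9 is the diazo carbon with one hydrogen, N1 on C9 carries the formal positive charge, and N4 at the end carries the formal negative charge. C7 is the methylene carbon between C2 and the group. In both reactions two bonds break and one forms: C9-N1 breaks, C7-C2 breaks, and C7-C9 forms. C2-C9 rises to a double bond, and N1-N4 rises to a triple bond. C7 loses one bond and gains another, and the group sits directly on that atom. The products are dinitrogen, made of N1 and N4, and a ketene, in which C2 keeps its oxygen and C9 keeps its hydrogen and now holds C7 with its group.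

The geometries come from B3LYP-D3(BJ)/def2-SVP for both levels; gaps of 1.0 kcal/mol or less are left uncalled; every barrier below is an electronic energy in the gas phase; the two barriers have one kind of zero: the reactant at its lowest located minimum. At M06-2X/def2-TZVP the barrier is 39.7 kcal/mol for the 3-furyl member and 36.8 kcal/mol for the 1,3-dioxolan-2-yl member, a gap of 2.9 kcal/mol with the 1,3-dioxolan-2-yl member as the lower. The 3-furyl member's barrier stands at 36.0 kcal/mol and the 1,3-dioxolan-2-yl member's at 32.4 kcal/mol at ωB97M-V/def2-TZVP; between the two lies a gap of 3.6 kcal/mol, the 1,3-dioxolan-2-yl member being the lower. The 3-furyl member's barrier moves by -3.7 kcal/mol from M06-2X/def2-TZVP to ωB97M-V/def2-TZVP, the 1,3-dioxolan-2-yl member's by -4.4 kcal/mol: the gap (the 1,3-dioxolan-2-yl member's barrier less the 3-furyl member's) goes from -2.9 kcal/mol to -3.6 kcal/mol and so moves by 0.7 kcal/mol. Among 135 counted pairs that 108 reactions of the class form, the sizes of the moves have these medians: 4.1 kcal/mol for a barrier, 0.3 kcal/mol for a gap; for eight of ten gaps the move is 0.5 kcal/mol or less; of the 82 pairs whose gap is called at M06-2X/def2-TZVP, the order is kept at ωB97M-V/def2-TZVP by 81, turned round by none and too close to call for 1; the count holds this pair too. Should a further pair of this class come up, what the gap is at M06-2X/def2-TZVP serves as the estimate at ωB97M-V/def2-TZVP, and 0.5 kcal/mol is what eight of ten keep within; against a gap's 0.3 kcal/mol, a barrier's own median move is 4.1 kcal/mol: twice as much or more; the 0.5 kcal/mol comes from the spread of the gaps' moves and holds nothing of the error of either level. Worked on this pair: a move of 0.7 kcal/mol, beyond the 0.5 kcal/mol that eight of ten keep; the 1,3-dioxolan-2-yl member has the lower barrier at M06-2X/def2-TZVP and at ωB97M-V/def2-TZVP alike: the order holds.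

How often such an estimate holds was counted on some computed cases of the class; for further cases it may hold less often.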